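In `CC[S@:2](=O)[O:7][CH2:4][C:8]#[C:9]C(C)(C)C>>CC[S@:2](=O)(=[O:7])[C:9](C(C)(C)C)=[C:8]=[CH2:4]`, C9-S2 forms and C4-O7 breaks. As drawn, from left to right, this step is a [2,3] rearrangement of a propargyl sulfinate to an allenyl sulfone. S2 carries an ethyl group and an oxo oxygen, and it is tied through O7 to the methylene carbon C4. C4 is bonded to C8 of the alkyne, and C9 at the other end bears the tert-butyl group. In the product, C8-C4 has risen to a double bond and O7-S2 has risen to a double bond, while C9-C8 is drawn as one of the two double bonds of the allene.

All of this is one saddle point, yet its barrier can be quoted in several ways. How high is it? How far does the number move with the kind of energy, with the level of theory and with the surrounding medium?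

Throughout, barriers are counted from the reactant at its lowest located minimum; unless something else is named they are given in electronic energy, in the gas phase, at ωB97M-V/def2-TZVP//B3LYP-D3(BJ)/def2-SVP. The calculation places the saddle point at a barrier of 32.1 kcal/mol in electronic energy above the reactant at its lowest located minimum at ωB97M-V/def2-TZVP//B3LYP-D3(BJ)/def2-SVP in the gas phase.

Now the kind of energy changes, step by step. With zero-point energy, the calculation has a barrier of 30.8 kcal/mol in electronic energy with zero-point energy above the reactant at its lowest located minimum at ωB97M-V/def2-TZVP//B3LYP-D3(BJ)/def2-SVP in the gas phase. On the geometry's own level, the barrier, counted from the reactant at its lowest located minimum, falls by 1.3 kcal/mol when electronic energy with zero-point energy takes the place of electronic energy at B3LYP-D3(BJ)/def2-SVP in the gas phase.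

The enthalpy of activation is the difference in enthalpy between the saddle point and the reactant. For this step the enthalpy gives a barrier of 30.4 kcal/mol in enthalpy above the reactant at its lowest located minimum at ωB97M-V/def2-TZVP//B3LYP-D3(BJ)/def2-SVP in the gas phase. On the geometry's own level, the barrier, counted from the reactant at its lowest located minimum, falls by 1.7 kcal/mol when enthalpy takes the place of electronic energy at B3LYP-D3(BJ)/def2-SVP in the gas phase.

The harmonic treatment of free energy gives a barrier of 33.0 kcal/mol in free energy (harmonic, 1 atm) above the reactant at its lowest located minimum at ωB97M-V/def2-TZVP//B3LYP-D3(BJ)/def2-SVP in the gas phase. With the low modes after Grimme, the step has a barrier of 31.8 kcal/mol in free energy (low modes after Grimme, 1 atm) above the reactant at its lowest located minimum at ωB97M-V/def2-TZVP//B3LYP-D3(BJ)/def2-SVP in the gas phase. The other standard state comes next, and the harmonic treatment there gives a barrier of 33.0 kcal/mol in free energy (harmonic, 1 M) above the reactant at its lowest located minimum at ωB97M-V/def2-TZVP//B3LYP-D3(BJ)/def2-SVP in the gas phase. Under the same standard state, the low-mode treatment gives a barrier of 31.8 kcal/mol in free energy (low modes after Grimme, 1 M) above the reactant at its lowest located minimum at ωB97M-V/def2-TZVP//B3LYP-D3(BJ)/def2-SVP in the gas phase.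

What happens when the structures stay and the method of the energy changes? Here, with the saddle point and the minima on both sides kept as optimised at B3LYP-D3(BJ)/def2-SVP, the barrier in electronic energy above the reactant at its lowest located minimum in the gas phase comes to 31.9 kcal/mol at B3LYP-D3(BJ)/def2-SVP, 37.3 kcal/mol at M06-2X/6-311+G(d,p), 37.6 kcal/mol at M06-2X/6-31G(d), 37.6 kcal/mol at ωB97X-D/def2-SVP and 32.1 kcal/mol at ωB97M-V/def2-TZVP. Against the geometry's own level, from B3LYP-D3(BJ)/def2-SVP to M06-2X/6-311+G(d,p)//B3LYP-D3(BJ)/def2-SVP the barrier, counted from the reactant at its lowest located minimum, rises by 5.4 kcal/mol; both barriers are in electronic energy in the gas phase. Likewise, from B3LYP-D3(BJ)/def2-SVP to M06-2X/6-31G(d)//B3LYP-D3(BJ)/def2-SVP the barrier, counted from the reactant at its lowest located minimum, rises by 5.7 kcal/mol; both barriers are in electronic energy in the gas phase. The remaining comparison is this one: from B3LYP-D3(BJ)/def2-SVP to ωB97X-D/def2-SVP//B3LYP-D3(BJ)/def2-SVP the barrier, counted from the reactant at its lowest located minimum, rises by 5.7 kcal/mol; both barriers are in electronic energy in the gas phase.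

The medium is the last variation, with two solvents and two continuum models for each. For the first solvent, going from the gas phase to a conductor-like polarizable continuum model of acetonitrile at B3LYP-D3(BJ)/def2-SVP, in electronic energy, lowers the barrier, counted from the reactant at its lowest located minimum, by 2.1 kcal/mol, and going from the gas phase to the SMD (solvation model based on density) continuum model of acetonitrile at B3LYP-D3(BJ)/def2-SVP, in electronic energy, lowers the barrier, counted from the reactant at its lowest located minimum, by 1.3 kcal/mol. For the second solvent, going from the gas phase to a conductor-like polarizable continuum model of toluene at B3LYP-D3(BJ)/def2-SVP, in electronic energy, lowers the barrier, counted from the reactant at its lowest located minimum, by 1.1 kcal/mol, and going from the gas phase to the SMD (solvation model based on density) continuum model of toluene at B3LYP-D3(BJ)/def2-SVP, in electronic energy, moves the barrier, counted from the reactant at its lowest located minimum, by 0.0 kcal/mol, which counts as about the same.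

Where does the step lead? It ends at the allenyl sulfone `C=C=C(C(C)(C)C)S(=O)(=O)CC`. The step has a reaction energy of -1.4 kcal/mol in electronic energy between the minima at the two ends of the path at B3LYP-D3(BJ)/def2-SVP in the gas phase. The path shows a reaction energy of -11.7 kcal/mol in electronic energy between the minima at the two ends of the path at ωB97M-V/def2-TZVP//B3LYP-D3(BJ)/def2-SVP in the gas phase.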